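`Cc1cc(C)c[n:4]c1.C1CC1[C:9](=[O:5])[O:1][OH:2]`

Two bonds form, N4-O2 and H2-O5, and two break, O2-H2 and O2-O1: `Cc1cc(C)c[n:4]c1.C1CC1[C:9](=[O:5])[O:1][OH:2]>>Cc1cc(C)c[n+:4]([O-:2])c1.C1CC1[C:9]([OH:5])=[O:1]`. The step drawn here, read from left to right, is an oxidation of a pyridine at nitrogen to its N-oxide by a peracid.

The pyridine `Cc1c[n:4]cc(C)c1` has a six-membered ring that carries two methyl groups. The peracid `[O:5]=[C:9]([O:1][OH:2])C1CC1` carries a three-membered carbon ring. That ring is bonded to C9, which holds O5 by a double bond and O1 by a single bond; O1 is joined to O2, and O2 to H2. On the right of the arrow, `Cc1cc(C)c[n+:4]([O-:2])c1` has O2 on N4, with a formal positive charge on N4 and a formal negative charge on O2. In the acid `[O:1]=[C:9]([OH:5])C1CC1`, the former H2 stands on O5. In that acid O1-C9 rises to a double bond and C9-O5 drops to a single bond.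

Three matters remain open for the calculation: the height of the climb, the place of its crest along the path, and the sequence of the four bonds. Unless something else is named, an energy here is an electronic energy at B3LYP-D3(BJ)/def2-SVP in the gas phase and a barrier is counted from the complex of the two partners. The bond orders are of Wiberg's kind, in the IAO basis.

The atom to look at is O2, which stands in three of the four bonds named above. Once 1% of the stretch of the path in which the bonds change lies behind, the electronic energy at B3LYP-D3(BJ)/def2-SVP in the gas phase has come to 17.6 kcal/mol above the complex of the two partners; N4-O2 measures 2.15 Å (bond order 0.12), H2-O5 measures 1.76 Å (0.09), O2-H2 measures 0.99 Å (0.74), O2-O1 measures 1.53 Å (0.84).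

Where does the transition state lie? The transition state is reached at 42% of the stretch of the path in which the bonds change. The calculation places there a barrier that comes to 25.1 kcal/mol above the complex of the two partners, in electronic energy at B3LYP-D3(BJ)/def2-SVP in the gas phase. Beside it stands a barrier that comes to 30.8 kcal/mol above the complex of the two partners, in electronic energy at ωB97M-V/def2-TZVP//B3LYP-D3(BJ)/def2-SVP in the gas phase.

How far have the bonds changed at that point? The four forming and breaking bonds have made 28% of their change in bond order at the transition state, on average: by that measure (under 40% early, over 60% late) it is early; where it lies on the way, in per cent of the stretch, is another measure. Which has come further at the transition state, the new bond N4-O2 or the old bond O2-O1? O2-O1 is further along than N4-O2 at the transition state.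

And do the bonds change together or one after the other? Along the path N4-O2 lags behind O2-O1, and along the path H2-O5 lags behind N4-O2. Read as positions, O2-O1 is half changed at 39% of the stretch of the path in which the bonds change, and N4-O2 is half changed at 55% of that stretch. For the two bonds to hydrogen, H2-O5 is half changed at 84% of that stretch, and O2-H2 is half changed at 90% of that stretch. Along the path the bonds change in one stage.

Then the view returns to O2-O1 and N4-O2, and to H2 with its two bonds, O2-H2 and H2-O5. Once 77% of the stretch of the path in which the bonds change lies behind, the electronic energy at B3LYP-D3(BJ)/def2-SVP in the gas phase has come to 14.8 kcal/mol above the complex of the two partners; N4-O2 measures 1.51 Å (bond order 0.91), H2-O5 measures 1.48 Å (0.28), O2-H2 measures 1.10 Å (0.57), O2-O1 measures 2.19 Å (0.10). At 77% of that stretch the path is not yet at its end: the energy there lies 45.5 kcal/mol above the minimum at the product end of the path. For the whole path the calculation gives a -30.7 kcal/mol reaction energy between the minima at the two ends of the path, in electronic energy at B3LYP-D3(BJ)/def2-SVP in the gas phase.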